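Which atoms make up the ring in which the bonds change? The drawn reaction has to answer that: `Cl[C:5]#[N+:7][O-:1].CC[C:3](C(F)(F)F)=[O:6]>>CC[C@@:3]1(C(F)(F)F)[O:1][N:7]=[C:5](Cl)[O:6]1`. At the saddle point the reacting atoms form a ring of five atoms: O1, N7, C5, O6 and C3. As drawn, from left to right, this step is a 1,3-dipolar cycloaddition of a nitrile oxide to a carbonyl group.

What can the structures alone establish? On the left, C5 carries the chlorine and a triple bond to N7, and N7 carries O1, with a positive formal charge on N7 and a negative one on O1. In the second molecule, C3 carries an ethyl group, a trifluoromethyl group and a double bond to O6. On the right, C5-O6 and O1-C3 are new bonds, O6-C3 drops to a single bond, and C5-N7 is drawn as a double bond.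

A drawing carries no energy, and a sceptic wants two things settled. How high is the barrier on this path? How far does that number differ from one level to the next?

Any answer has to name its level. The saddle point and the minima on both sides were optimised at B3LYP-D3(BJ)/def2-SVP, and each other level here is a single point on those geometries. The setting, unless another is named: electronic energy, B3LYP-D3(BJ)/def2-SVP, the gas phase, with a barrier measured from the separated molecules.

The geometry's own level gives a barrier that comes to 5.2 kcal/mol above the separated molecules, in electronic energy at B3LYP-D3(BJ)/def2-SVP in the gas phase. A second method deserves a hearing, and on the same geometries it yields a barrier that comes to 6.8 kcal/mol above the separated molecules, in electronic energy at M06-2X/6-31G(d)//B3LYP-D3(BJ)/def2-SVP in the gas phase. The next level brings a barrier that comes to 6.0 kcal/mol above the separated molecules, in electronic energy at PBE0-D3(BJ)/def2-SVP//B3LYP-D3(BJ)/def2-SVP in the gas phase. Changing the basis set alone gives a barrier that comes to 8.4 kcal/mol above the separated molecules, in electronic energy at PBE0-D3(BJ)/def2-TZVP//B3LYP-D3(BJ)/def2-SVP in the gas phase.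

Is the energy of the whole step open to the same question? The calculation assigns it a -42.3 kcal/mol reaction energy between the separate, relaxed molecules of the two sides, in electronic energy at B3LYP-D3(BJ)/def2-SVP in the gas phase. The second method yields a -55.6 kcal/mol reaction energy between the separate, relaxed molecules of the two sides, in electronic energy at M06-2X/6-31G(d)//B3LYP-D3(BJ)/def2-SVP in the gas phase. The next level brings a -47.8 kcal/mol reaction energy between the separate, relaxed molecules of the two sides, in electronic energy at PBE0-D3(BJ)/def2-SVP//B3LYP-D3(BJ)/def2-SVP in the gas phase. Changing the basis set alone gives a -45.2 kcal/mol reaction energy between the separate, relaxed molecules of the two sides, in electronic energy at PBE0-D3(BJ)/def2-TZVP//B3LYP-D3(BJ)/def2-SVP in the gas phase.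

How large is each difference in the barrier, taken from the geometry's own level and in the same order? To begin with, going from B3LYP-D3(BJ)/def2-SVP to M06-2X/6-31G(d)//B3LYP-D3(BJ)/def2-SVP, in electronic energy in the gas phase, raises the barrier, counted from the separated molecules, by 1.6 kcal/mol. Next, going from B3LYP-D3(BJ)/def2-SVP to PBE0-D3(BJ)/def2-SVP//B3LYP-D3(BJ)/def2-SVP, in electronic energy in the gas phase, moves the barrier, counted from the separated molecules, by 0.8 kcal/mol: the two values count as about the same. Last, going from B3LYP-D3(BJ)/def2-SVP to PBE0-D3(BJ)/def2-TZVP//B3LYP-D3(BJ)/def2-SVP, in electronic energy in the gas phase, raises the barrier, counted from the separated molecules, by 3.2 kcal/mol.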